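`CC(C)CC(C)(C)[S@H+:1][SiH2-:6]`

As drawn, the sulfur atom S1 has three neighbours: a tertiary carbon, which also holds two methyl groups and an isobutyl group; the hydrogen H1; and the silicon atom Si6, which carries two hydrogens of its own. S1 bears a formal positive charge and Si6 a formal negative charge. The step is drawn as `CC(C)CC(C)(C)[S@H+:1][SiH2-:6]>>CC(C)CC(C)(C)[S:1][SiH3:6]`. As drawn, from left to right, this step is a shift of a hydrogen from sulfur to silicon in the Lewis adduct of a silylene with a single thiol molecule, the second half of the insertion into the S-H bond, computed in the gas phase. On the right-hand side, S1 has two neighbours, the tertiary carbon and Si6, while Si6 holds three hydrogens, the former H1 among them, and both formal charges are gone. One bond forms and one breaks: Si6-H1 forms, and S1-H1 breaks. S1 and Si6 are bonded to each other, so H1 passes between two neighbouring atoms.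

The saddle point of this shift and the minima on both sides were optimised at B3LYP-D3(BJ)/def2-SVP in the gas phase; the other levels are single points on those structures. How high is the barrier to the passage of H1? How far does that number differ at B3LYP/6-31G(d) and at ωB97X-D/6-311+G(d,p)? Energies are given in electronic energy at B3LYP-D3(BJ)/def2-SVP in the gas phase and a barrier is counted from the reactant at its lowest located minimum, unless something else is named.

Take first the single point that carries the name B3LYP: going from B3LYP-D3(BJ)/def2-SVP to B3LYP/6-31G(d)//B3LYP-D3(BJ)/def2-SVP, in electronic energy in the gas phase, raises the barrier, counted from the reactant at its lowest located minimum, by 1.6 kcal/mol. Next stands the other single point: going from B3LYP-D3(BJ)/def2-SVP to ωB97X-D/6-311+G(d,p)//B3LYP-D3(BJ)/def2-SVP, in electronic energy in the gas phase, raises the barrier, counted from the reactant at its lowest located minimum, by 1.6 kcal/mol.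

Now the barriers themselves. The passage of H1 from S1 to Si6 faces a barrier of 18.6 kcal/mol in electronic energy above the reactant at its lowest located minimum at B3LYP-D3(BJ)/def2-SVP in the gas phase. The first single point gives a barrier of 20.2 kcal/mol in electronic energy above the reactant at its lowest located minimum at B3LYP/6-31G(d)//B3LYP-D3(BJ)/def2-SVP in the gas phase. The second single point gives a barrier of 20.2 kcal/mol in electronic energy above the reactant at its lowest located minimum at ωB97X-D/6-311+G(d,p)//B3LYP-D3(BJ)/def2-SVP in the gas phase.

What remains is the energy between the two ends of the step. For this shift the calculation finds a reaction energy that comes to -40.9 kcal/mol in electronic energy between the reactant and the product, each at its lowest located minimum at B3LYP-D3(BJ)/def2-SVP in the gas phase. The first single point yields a reaction energy that comes to -42.8 kcal/mol in electronic energy between the reactant and the product, each at its lowest located minimum at B3LYP/6-31G(d)//B3LYP-D3(BJ)/def2-SVP in the gas phase. The second single point yields a reaction energy that comes to -43.4 kcal/mol in electronic energy between the reactant and the product, each at its lowest located minimum at ωB97X-D/6-311+G(d,p)//B3LYP-D3(BJ)/def2-SVP in the gas phase.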